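Student: How high is the barrier of this step, and how far does that number differ from one level of theory to another?

Tutor: Let's begin with the groups on the reacting atoms in `CC(=O)c1ccc(/[N:5]=[C:3](\C)[N:7]=[N+:4]=[N-:9])cc1>>CC(=O)c1ccc(-[n:5]2[c:3](C)[n:7][n:4][n:9]2)cc1`. C3 carries a methyl group. N5 carries a benzene ring, and that ring has an acetyl group at the position opposite N5. C3 also carries a chain of three nitrogens, N7, N4 and N9, with a formal plus charge on N4 and a formal minus charge on N9. On the right of the arrow, N5-N9 is the new bond, and it closes a five-membered ring of N5, C3, N7, N4 and N9. The step drawn here, read from left to right, is an azide-tetrazole ring closure.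

The saddle point and the minima on both sides were optimised at B3LYP-D3(BJ)/def2-SVP, and every other level here is a single point on those geometries. So there are two things to ask. What does each level give for this saddle point? And how far, and in which direction, does each one stand from the geometry's own level?

What follows is electronic energy at B3LYP-D3(BJ)/def2-SVP in the gas phase wherever nothing else is named, with each barrier counted from the reactant at its lowest located minimum. Our starting value is a barrier of 14.6 kcal/mol in electronic energy above the reactant at its lowest located minimum at B3LYP-D3(BJ)/def2-SVP in the gas phase.

I'll go through the single points by name, one functional after another, and then one basis set after another. The first single point gives a barrier of 13.3 kcal/mol in electronic energy above the reactant at its lowest located minimum at B3LYP/6-31G(d)//B3LYP-D3(BJ)/def2-SVP in the gas phase. Next comes a barrier of 17.0 kcal/mol in electronic energy above the reactant at its lowest located minimum at M06-2X/6-311+G(d,p)//B3LYP-D3(BJ)/def2-SVP in the gas phase. The last of the three gives a barrier of 18.2 kcal/mol in electronic energy above the reactant at its lowest located minimum at M06-2X/def2-TZVP//B3LYP-D3(BJ)/def2-SVP in the gas phase.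

Now the two ends of the step, taken in the same order. The starting value here is a reaction energy in electronic energy between the separate, relaxed molecules of the two sides at B3LYP-D3(BJ)/def2-SVP in the gas phase that comes to -10.5 kcal/mol. The first single point brings a reaction energy in electronic energy between the separate, relaxed molecules of the two sides at B3LYP/6-31G(d)//B3LYP-D3(BJ)/def2-SVP in the gas phase that comes to -13.0 kcal/mol. The next brings a reaction energy in electronic energy between the separate, relaxed molecules of the two sides at M06-2X/6-311+G(d,p)//B3LYP-D3(BJ)/def2-SVP in the gas phase that comes to -14.9 kcal/mol, and the last brings a reaction energy in electronic energy between the separate, relaxed molecules of the two sides at M06-2X/def2-TZVP//B3LYP-D3(BJ)/def2-SVP in the gas phase that comes to -14.0 kcal/mol.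

That leaves your question of distance, so let's return to the barrier and keep the same order of levels. Set against B3LYP-D3(BJ)/def2-SVP, B3LYP/6-31G(d)//B3LYP-D3(BJ)/def2-SVP lowers the barrier, counted from the reactant at its lowest located minimum, by 1.3 kcal/mol, both in electronic energy in the gas phase. Next, set against B3LYP-D3(BJ)/def2-SVP, M06-2X/6-311+G(d,p)//B3LYP-D3(BJ)/def2-SVP raises the barrier, counted from the reactant at its lowest located minimum, by 2.5 kcal/mol, both in electronic energy in the gas phase. And for the last of the three, set against B3LYP-D3(BJ)/def2-SVP, M06-2X/def2-TZVP//B3LYP-D3(BJ)/def2-SVP raises the barrier, counted from the reactant at its lowest located minimum, by 3.6 kcal/mol, both in electronic energy in the gas phase.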